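Bonds to make and break in `C[N+:4](C)([CH2:7][CH3:8])[CH-:1]c1ccc(F)cc1>>[CH2:8]=[CH2:7].C[N:4](C)[CH2:1]c1ccc(F)cc1`: H8-C1 forms, H8-C8 breaks, C7-N4 breaks. The step drawn here, read from left to right, is an alpha',beta elimination of a free ammonium ylide over five centres, the ylide carbon taking the beta hydrogen, giving an alkene and a tertiary amine.

The reactant, `[CH3:8][CH2:7][N+:4](C)(C)[CH-:1]c1ccc(F)cc1`, is a neutral molecule with two formal charges on adjacent atoms. N4 carries the plus charge and has four carbon neighbours: two methyl groups, C7 of the ethyl group, and C1. C1 carries the minus charge and holds one hydrogen and the aryl ring, a benzene ring with fluorine para to the ring carbon bearing C1. The ethyl group runs N4, C7, C8, and H8 is one of the three hydrogens on its methyl end, C8. H8 passes from C8 to C1. C8-C7 rises to a double bond, and these two carbons leave as ethene, `[CH2:8]=[CH2:7]`, with two hydrogens on each. The other product, `C[N:4](C)[CH2:1]c1ccc(F)cc1`, carries no formal charge: N4 is a neutral nitrogen with three carbon neighbours, the two methyl groups and C1. C1 now holds two hydrogens, the former H8 among them.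

Every barrier here is an electronic energy at B3LYP-D3(BJ)/def2-SVP; a barrier is counted from the reactant at its lowest located minimum; a solvent model enters by single points alone, on the geometries optimised in the gas phase. This step has a barrier of 7.5 kcal/mol in the gas phase and one of 15.0 kcal/mol in a conductor-like polarizable continuum model of acetonitrile: the change of medium shifts the barrier by +7.5 kcal/mol. Among the steps counted for the class, 35 in all, the shifts centre on a median of +6.3 kcal/mol, with eight of ten inside +4.5 kcal/mol to +7.9 kcal/mol; this step is one of the counted; it lies within that span. For a further step that belongs to this class, the class's rule gives that step's barrier in the conductor-like model of acetonitrile as the one in the gas phase plus 6.3 kcal/mol; the margin that goes with the estimate is 1.8 kcal/mol, the span's greatest distance from the median; the margin is as wide as the shift scatters in the class and says nothing of a model's accuracy. Worked through for this step, 7.5 kcal/mol plus 6.3 kcal/mol equals 13.8 kcal/mol, beside 15.0 kcal/mol computed in the conductor-like model of acetonitrile; the gap, 1.2 kcal/mol, lies inside the margin; had nothing been added, 7.5 kcal/mol would lie between the two. B3LYP-D3(BJ)/def2-SVP puts this step's gas-phase barrier too low: on the same geometries ωB97M-V/def2-TZVP gives 17.4 kcal/mol.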